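`CCC(=O)[N:2]=[S@@:7](C)[CH2:9][C:8](C)=[CH2:1]`

Note to self: read the structures before anything else. N2 carries a propanoyl group and is double-bonded to S7. S7 also bears a methyl group and C9, a methylene end. C9 is joined to C8, which bears a methyl group and is double-bonded to the terminal carbon C1.

As drawn: `CCC(=O)[N:2]=[S@@:7](C)[CH2:9][C:8](C)=[CH2:1]>>CCC(=O)[N:2]([CH2:1][C:8](C)=[CH2:9])[S:7]C`.

As drawn, from left to right, this step is a [2,3] rearrangement of an allyl sulfilimine to an N-allyl sulfenamide.

Reading across the arrow, C1-N2 forms and C9-S7 breaks. C8-C9 rises to a double bond and C1-C8 drops to a single bond. Nitrogen ends up with three single bonds: to the propanoyl carbon, to C1 and to S7. S7 keeps its methyl group.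

From these structures one would expect an easy step. The forecaster pictured nitrogen as the negative end of a polarised link to sulfur, attacking C1 as C9-S7 loosens. It reasoned that the propanoyl group should raise the climb a little by spreading the negative charge, but that the same group should help the developing amide at the transition state. The forecaster thought the methyl group on C8 should stabilise the allyl unit as it takes on cationic character. It argued that the sulfur-carbon bond should be long and weak. The forecaster judged that trading a charge-separated sulfilimine for neutral covalent bonds should be strongly favourable.

Now the height of the saddle point. Energies are given in electronic energy at ωB97M-V/def2-TZVP//B3LYP-D3(BJ)/def2-SVP in the gas phase and a barrier is counted from the reactant at its lowest located minimum, unless something else is named. The calculation gives a barrier that comes to 24.7 kcal/mol above the reactant at its lowest located minimum, in electronic energy at ωB97M-V/def2-TZVP//B3LYP-D3(BJ)/def2-SVP in the gas phase. The blind forecast of 18.0 kcal/mol for the barrier in electronic energy above the reactant at its lowest located minimum at ωB97M-V/def2-TZVP//B3LYP-D3(BJ)/def2-SVP in the gas phase was 6.7 kcal/mol too low.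

Now up the ladder of energy kinds. The first rung is a barrier that comes to 23.8 kcal/mol above the reactant at its lowest located minimum, in electronic energy with zero-point energy at ωB97M-V/def2-TZVP//B3LYP-D3(BJ)/def2-SVP in the gas phase. The second rung is a barrier that comes to 23.6 kcal/mol above the reactant at its lowest located minimum, in enthalpy at ωB97M-V/def2-TZVP//B3LYP-D3(BJ)/def2-SVP in the gas phase.

The free energy of activation is the gap in free energy between the transition state and the reactant, the quantity that a rate expression takes.

For this step it starts as a barrier that comes to 24.7 kcal/mol above the reactant at its lowest located minimum, in free energy (harmonic, 1 atm) at ωB97M-V/def2-TZVP//B3LYP-D3(BJ)/def2-SVP in the gas phase. The treatment of the low modes brings a barrier that comes to 24.0 kcal/mol above the reactant at its lowest located minimum, in free energy (low modes after Grimme, 1 atm) at ωB97M-V/def2-TZVP//B3LYP-D3(BJ)/def2-SVP in the gas phase. The standard state comes next, with a barrier that comes to 24.7 kcal/mol above the reactant at its lowest located minimum, in free energy (harmonic, 1 M) at ωB97M-V/def2-TZVP//B3LYP-D3(BJ)/def2-SVP in the gas phase. Its partner is a barrier that comes to 24.0 kcal/mol above the reactant at its lowest located minimum, in free energy (low modes after Grimme, 1 M) at ωB97M-V/def2-TZVP//B3LYP-D3(BJ)/def2-SVP in the gas phase.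

Then the question of where the count begins. The path has a minimum of its own at the reactant end. From that zero the step has a barrier that comes to 24.3 kcal/mol above the minimum at the reactant end of the path, in electronic energy at ωB97M-V/def2-TZVP//B3LYP-D3(BJ)/def2-SVP in the gas phase.

Last, where the step leads. The step ends at a reaction energy of -22.0 kcal/mol between the reactant and the product, each at its lowest located minimum, in electronic energy at ωB97M-V/def2-TZVP//B3LYP-D3(BJ)/def2-SVP in the gas phase. The blind forecast of -25.0 kcal/mol for the reaction energy in electronic energy between the reactant and the product, each at its lowest located minimum at ωB97M-V/def2-TZVP//B3LYP-D3(BJ)/def2-SVP in the gas phase was 3.0 kcal/mol too low. The path has a reaction energy of -16.2 kcal/mol between the minima at the two ends of the path, in electronic energy at ωB97M-V/def2-TZVP//B3LYP-D3(BJ)/def2-SVP in the gas phase. It also has a reaction energy of -23.4 kcal/mol between the minima at the two ends of the path, in electronic energy at B3LYP-D3(BJ)/def2-SVP in the gas phase.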